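Question: which bonds have to be made and broken, and between which labelled atoms, in `O=[C:5]1[O:2][C@@H:7]2[CH:8]=[CH:10][C@@:11]1(Cl)[CH:9]=[C:1]2c1cccs1>>O=[C:5]=[O:2].Cl[c:11]1[cH:10][cH:8][cH:7][c:1](-c2cccs2)[cH:9]1`?

The step drawn here, read from left to right, is a retro-Diels-Alder loss of carbon dioxide from the bicyclic adduct of a 2-pyrone and an alkyne.

Answer: C11-C5 and C7-O2 break, and no new connection between atoms forms; each other change lies in the order of a bond already drawn. The reactant is a bicyclic lactone with two bridgehead atoms, C7 and C11, joined by three bridges of two atoms each. The lactone bridge consists of O2 and C5: C5 carries the carbonyl oxygen and is bound to C11, while O2 is bound to C7. The second bridge is the double bond C10-C8, with C10 on C11 and C8 on C7, and each of these two atoms carries one hydrogen. The third bridge is the double bond C9-C1, with C9 on C11 and C1 on C7. C9 carries one hydrogen, and C1 carries a thiophene ring, attached through the carbon next to sulfur. Bridgehead C11 carries chlorine and no hydrogen, and bridgehead C7 carries one hydrogen.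

The two breaking bonds release the lactone bridge as carbon dioxide, in which O2-C5 rises to a double bond, so C5 now bears two double bonds to oxygen. Among the six carbons left behind, C11-C10, C11-C9, C8-C7 and C7-C1 gain double-bond character, and C10-C8 and C9-C1 cease to be isolated double bonds. What is new in the second product is a six-membered benzene ring made of C11, C10, C8, C7, C1 and C9, with chlorine on C11, the thiophene ring on C1, and C9 standing between these two substituted carbons.

Counted from the reactant at its lowest located minimum; in this class one molecule passes through the saddle point; all at B3LYP-D3(BJ)/def2-SVP, geometries and harmonic frequencies too, as an ideal gas at 298.15 K and 1 atm.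

A Gibbs free energy of activation adds to the electronic barrier the changes in zero-point energy, thermal enthalpy and, times minus the temperature, entropy.

A correction of -2.1 kcal/mol leads from 15.3 kcal/mol in electronic energy to 13.2 kcal/mol in free energy.

The entropy term alone comes to -0.6 kcal/mol: a single molecule keeps its translation and nearly all its rotation on the way to the saddle point.

Over 163 counted reactions of the class: a median of -1.9 kcal/mol, -2.2 kcal/mol to -1.5 kcal/mol for four in five; here it lies inside that range.

A margin of 0.4 kcal/mol around the electronic barrier less 1.9 kcal/mol took in at least four in five of these reactions: keep it for a further reaction.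

Here: 15.3 kcal/mol less 1.9 kcal/mol leaves 13.4 kcal/mol, against 13.2 kcal/mol computed: 0.2 kcal/mol apart, inside the margin.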